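`C/C(c1ccccn1)=[C:3]1\[CH2:1][C:8](=O)[O:7]1>>CC(c1ccccn1)=[C:3]=[CH2:1].O=[C:8]=[O:7]`

`C/C(c1ccncc1)=[C:3]1\[CH2:1][C:8](=O)[O:7]1>>CC(c1ccncc1)=[C:3]=[CH2:1].O=[C:8]=[O:7]`

The two reactions drawn here belong to one class: read from left to right, each is a loss of carbon dioxide from a 4-alkylidene beta-lactone to an allene.

The single change between the two structures is the place of the ring nitrogen. In the 2-pyridyl member the nitrogen stands directly beside the ring carbon that links the pyridine ring to the rest of the molecule; in the 4-pyridyl member it stands opposite that carbon, across the six-membered ring. Everything else is common to both reactants. Each holds a four-membered lactone ring. Within it, C3 is bonded to C1, a methylene carbon, and to O7; C8, the carbonyl carbon, is bonded to C1 and to O7. Outside the ring, C3 carries a double bond to an unlabelled alkene carbon, which bears a methyl group and the pyridyl group. In both members C1-C8 and O7-C3 break, opening the ring at two opposite edges. C1-C3 rises to a double bond, and C8-O7 rises to a double bond. Neither change joins atoms that were unbonded. The changed group stands on none of the labelled atoms: one carbon, the alkene carbon next to C3, lies between it and the reacting atoms. The products are carbon dioxide, made of C8, O7 and the carbonyl oxygen, and an allene with C3 as its middle atom, C1 as its methylene end, and the methyl and pyridyl groups on its third carbon.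

Both members' barriers are counted from the reactant at its lowest located minimum; electronic energy and the gas phase hold for every barrier here; one set of geometries, from B3LYP-D3(BJ)/def2-SVP, serves both levels; which barrier is the lower is said only for gaps over 1.0 kcal/mol. At B3LYP/def2-SVP one finds a barrier of 48.6 kcal/mol for the 2-pyridyl member and of 50.4 kcal/mol for the 4-pyridyl member; the gap is 1.8 kcal/mol, and the lower barrier is the 2-pyridyl member's. The barriers at B3LYP-D3(BJ)/def2-SVP are 47.8 kcal/mol for the 2-pyridyl member and 49.7 kcal/mol for the 4-pyridyl member; between the two lies a gap of 1.9 kcal/mol, the 2-pyridyl member being the lower. From B3LYP/def2-SVP to B3LYP-D3(BJ)/def2-SVP the 2-pyridyl member's barrier moves by -0.8 kcal/mol and the 4-pyridyl member's by -0.7 kcal/mol; the 4-pyridyl member's barrier less the 2-pyridyl member's makes a gap of +1.8 kcal/mol before the change and of +1.9 kcal/mol after, a move of 0.1 kcal/mol. Taking the counted pairs of the class together, 48 pairs of 48 reactions, barriers move by 0.8 kcal/mol in the median, gaps by 0.2 kcal/mol, each taken without its sign; in eight of ten pairs the gap moves by 0.7 kcal/mol at most; where the gap is called at B3LYP/def2-SVP, in 35 pairs, the order holds at B3LYP-D3(BJ)/def2-SVP in 33, turns in none and is too close to call in 2; this pair is one of those counted. When a further pair of the class is taken up, take the gap at B3LYP/def2-SVP as the estimate of the gap at B3LYP-D3(BJ)/def2-SVP, usually to within 0.7 kcal/mol; against a gap's 0.2 kcal/mol, a barrier's own median move is 0.8 kcal/mol: twice as much or more; these numbers are on the change of level alone, not on how true either level is. Worked on this pair: a move of 0.1 kcal/mol, within the 0.7 kcal/mol that eight of ten keep; the 2-pyridyl member has the lower barrier at B3LYP/def2-SVP and at B3LYP-D3(BJ)/def2-SVP alike: the order holds.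

How often such an estimate holds was counted on some computed cases of the class; for further cases it may hold less often.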